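Start with the groups that sit beside the moving bond: in both drawings below you find a methyl group on one ring and an ether oxygen on the other, and each of those rings also offers a hydrogen to the bond's neighbourhood. Here is `N#Cc1cc(S(=O)(=O)Nc2ncns2)ccc1[O:4][c:3]1ccc(Cl)[cH:7][c:10]1-[c:9]1[c:5]([CH3:1])cnc[cH:6]1`, compound P, and here is `O=S(=O)(Nc1nccs1)c1ccc(O[c:16]2ccc(C3CC3)[cH:14][c:15]2-[c:12]2[n:11]([CH3:13])nc[cH:17]2)c(F)c1`, compound Q. In each the step is a biaryl-type turn through the plane. The rings at the bond differ: in compound P a six-membered ring with one nitrogen carries the methyl group, while in compound Q a five-membered ring with two bonded nitrogens carries it. The partner ring is a benzene ring in both. The source of both geometries and energies is OrbMol v2, a neural network potential.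

Take compound P first and read the drawing atom by atom. C9 belongs to the pyridine ring and C10 to the central benzene ring, which holds a chlorine on the carbon bonded to C7. Next to the axis of compound P, C5 bears a methyl group, C6 bears a hydrogen, C3 bears an ether oxygen and C7 bears a hydrogen. Which atoms meet as the rings go through? In the flat form of compound P C5 lines up with C7, and C6 with C3. The twist about C9-C10 of compound P moves from about 70° through 1° at the transition state to about 60°. At the saddle point the torsion angle C5-C9-C10-C3 of compound P comes to 179°. How near do the groups come? Where C5 of compound P passes C7, the nearest approach is H1···H7 at 1.92 Å. And on the other edge? At the transition state, where C6 of compound P meets C3, H6···O4 is down to 2.00 Å. What does the bond itself do? Before the turn C9-C10 of compound P is 1.49 Å, at the saddle point 1.51 Å, after the turn 1.49 Å. And the angle at its end? The angle C6-C9-C10 of compound P keeps the value 120° from start to end. Now for the energy. Values are gas-phase electronic energy, counted from the first minimum. You read off a barrier of 13.1 kcal/mol for compound P. Each barrier comes from one starting conformer only. End minus start of compound P comes to 0.6 kcal/mol, and the two count as level. The potential aims to copy ωB97M-V with def2-TZVPD.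

Now go to the second drawing. C12 sits in the five-membered ring, C15 in the central benzene ring, and a three-membered carbon ring hangs on the carbon bonded to C14. The second ring nitrogen is bonded to N11 and faces away from the moving bond. Of the four atoms beside the axis of compound Q, C16 bears an ether oxygen, C14 bears a hydrogen, N11 bears a methyl group and C17 bears a hydrogen. Who meets whom? At the transition state N11 of compound Q faces C14 and C17 faces C16. The angle between the two ring planes of compound Q goes from about 55° before the turn to 0° in the transition structure and to about 55° after the turn. How near do the hydrogens get? At the saddle point, where N11 of compound Q meets C14, H13···H14 is down to 2.05 Å. What does this turn cost? The energy profile has a saddle point 5.1 kcal/mol above the start for compound Q. The end of compound Q lies at 0.0 kcal/mol against the start, which counts as level. One way over the top was found for each molecule, and others may exist.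

How do the two compare? The barrier of compound P is 8.0 kcal/mol higher than that of compound Q. Keep the far ends in view as well: compound P bears a nitrile and a thiadiazole ring on its sulfonamide arm, and compound Q a fluorine and a thiazole ring. The molecules differ in more than the groups beside the axis.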